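Two molecules meet here: `[CH:2]#[N+:3][CH2-:8]` and `C[C:9](C)=[CH:1]Oc1ccccc1`. In the first, C2 carries one hydrogen and is triply bonded to N3, which bears a formal positive charge; N3 is also bonded to C8, a methylene end with a formal negative charge. In the second, C1 and C9 are joined by a double bond. C1 carries one hydrogen and the phenoxy group, while C9 carries two methyl groups. The chain through N3 has two ends, C2 and C8, and the alkene has two carbons, so two pairings exist. Path 1 is `[CH:2]#[N+:3][CH2-:8].C[C:9](C)=[CH:1]Oc1ccccc1>>C[C:9]1(C)[CH:2]=[N:3][CH2:8][C@H:1]1Oc1ccccc1`: C2-C9 and C8-C1 form. Path 2 is `[CH:2]#[N+:3][CH2-:8].C[C:9](C)=[CH:1]Oc1ccccc1>>C[C:9]1(C)[CH2:8][N:3]=[CH:2][C@@H:1]1Oc1ccccc1`: C2-C1 and C8-C9 form. Each of the two products is a five-membered ring that holds one nitrogen, and N3 is double bonded to C2 in both.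

From the structures alone, the forecaster reasoned that C8 would be the nucleophilic end of the chain and C2 the electrophilic end, which is probably mistaken, since in a simple nitrile ylide like this one the nucleophilic end is usually the nitrile carbon, C2. It thought that the occupied orbital of the alkene would be largest on C9, the carbon remote from oxygen. The best match should then join C2 to C9 and close C8 onto C1, the pairing of path 1. On the forecaster's view, path 2 would join the two nucleophilic carbons C8 and C9, and its charge flow was thought to be mismatched. The forecaster reasoned that the two methyl groups on C9 would accept the slim, linear C2 more readily than C8. The forecaster expected that path 1 would have the lower barrier.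

Now the barriers. Unless the sentence names something else, read every energy as electronic energy at ωB97M-V/def2-TZVP on geometries from B3LYP-D3(BJ)/def2-SVP in the gas phase and every barrier as measured from the separated molecules. The blind forecast that path 1 would have the lower barrier does not hold: the barrier in electronic energy above the separated molecules at ωB97M-V/def2-TZVP//B3LYP-D3(BJ)/def2-SVP in the gas phase on path 1, 12.2 kcal/mol, and that on path 2, 11.9 kcal/mol, are about the same.

The geometries of the two saddle points come next, each with its pair of forming bonds. C8-C1 at the transition state of path 1, 2.53 Å, is longer than C2-C9, 2.33 Å. Bond orders are Wiberg bond orders in the IAO basis, at B3LYP-D3(BJ)/def2-SVP. C2-C9 has made 26% of its change in bond order at the transition state of path 1, and C8-C1 has made 25% of its change in bond order. Set side by side, C2-C9 and C8-C1 are about equally far along at the transition state of path 1.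

The other pairing brings the ends of the chain to the opposite alkene carbons. C8-C9 at the transition state of path 2, 2.35 Å, is shorter than C2-C1, 2.48 Å. C2-C1 has made 25% of its change in bond order at the transition state of path 2, and C8-C9 has made 28% of its change in bond order. By these figures, at the transition state of path 2, C8-C9 and C2-C1 are about equally far along. As for the position along the reaction coordinate, the transition state is early in both paths.

How far apart do the two saddle points stand in energy? The barrier in electronic energy above the separated molecules at ωB97M-V/def2-TZVP//B3LYP-D3(BJ)/def2-SVP in the gas phase of path 2 and that of path 1 lie 0.3 kcal/mol apart, which counts as about the same. In the calculation, path 2 and path 1 lie too close to name a winner. A second comparison of the barriers stands beside this one: the barrier in electronic energy above the separated molecules at B3LYP-D3(BJ)/def2-SVP in the gas phase on path 1, 8.7 kcal/mol, and that on path 2, 8.5 kcal/mol, are about the same.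

Beyond the saddle points lie the two ring products. The reaction energy in electronic energy between the separate, relaxed molecules of the two sides at ωB97M-V/def2-TZVP//B3LYP-D3(BJ)/def2-SVP in the gas phase on path 1, -73.9 kcal/mol, is lower than that on path 2, -72.2 kcal/mol.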